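A forecaster approaching this case had the structures, the bonds that change, the level of theory, the medium and the question asked. It had no barrier, no distance at the saddle point, no bond order and no charge, so whatever it said about those had to come from the drawings alone, and the discussion here keeps that limit in view.

The step as drawn runs `[BH3-:5][NH3+:8].FC(F)[C:2](c1cccc(Cl)c1)=[O:1]>>[BH2:5][NH2:8].FC(F)[C@H:2](c1cccc(Cl)c1)[OH:1]`. As drawn, from left to right, this step is a transfer of two hydrogens from an amine borane to a carbonyl group. Here partner A is `[BH3-:5][NH3+:8]`, which bears B5, H8, N8 and H5, and partner B is `[O:1]=[C:2](c1cccc(Cl)c1)C(F)F`, which bears O1 and C2.

The drawings can be read directly. In partner A, B5 and N8 are bonded to each other. B5 carries three hydrogens, H5 among them, and a formal negative charge. N8 carries three hydrogens, H8 among them, and a formal positive charge. In partner B, C2 is double-bonded to O1 and bears a difluoromethyl group and a meta-chlorophenyl ring. Across the arrow, H8-O1 and H5-C2 form, while H8-N8 and B5-H5 break. C2-O1 drops to a single bond. On the right, B5 and N8 remain joined, each with two hydrogens and neither with a formal charge.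

The forecaster reasoned that the difluoromethyl group and the meta-chlorophenyl ring should pull electron density from C2. The forecaster thought that hydride arrival at C2 should then be comparatively easy. The forecaster reasoned that this activation should keep the electronic barrier above the separated molecules down, and that the cyclic arrangement should help as well. The forecaster expected a clearly exothermic step, and it reasoned that the saddle should then sit on the reactant side of the midpoint for the proton transfer. It expected H8-N8 to be only modestly stretched at the transition state, and it expected H8-O1 to be still rather long. The forecaster judged that the hydride would stand about midway between B5 and C2 while the proton would lag, and it concluded that the transition state as a whole would be central.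

Now the energies. Unless something else is named, an energy here is an electronic energy at PBE0-D3(BJ)/def2-TZVP on geometries from B3LYP-D3(BJ)/def2-SVP in the gas phase, and a barrier is counted from the separated molecules. Across the whole step the calculation gives a -24.6 kcal/mol reaction energy in electronic energy between the separate, relaxed molecules of the two sides at PBE0-D3(BJ)/def2-TZVP//B3LYP-D3(BJ)/def2-SVP in the gas phase. The saddle point is reached with a barrier of 4.6 kcal/mol in electronic energy above the complex of the two partners at PBE0-D3(BJ)/def2-TZVP//B3LYP-D3(BJ)/def2-SVP in the gas phase. The same geometries also yield a barrier of 5.4 kcal/mol in electronic energy above the separated molecules at B3LYP/6-31G(d)//B3LYP-D3(BJ)/def2-SVP in the gas phase. The figure to weigh is a barrier of -1.9 kcal/mol in electronic energy above the separated molecules at PBE0-D3(BJ)/def2-TZVP//B3LYP-D3(BJ)/def2-SVP in the gas phase. The blind forecast of 22.0 kcal/mol for the barrier in electronic energy above the separated molecules at PBE0-D3(BJ)/def2-TZVP//B3LYP-D3(BJ)/def2-SVP in the gas phase lies 23.9 kcal/mol over the calculated value. The minus sign means that the saddle point lies below the separated molecules, which first bind to a complex 6.5 kcal/mol below them.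

Next comes the cost of reshaping the partners. The electronic distortion energy of partner A at B3LYP-D3(BJ)/def2-SVP in the gas phase, 16.3 kcal/mol, and that of partner B, 16.2 kcal/mol, are about the same. The distorted pair then meets with an electronic interaction energy of -35.7 kcal/mol between the two distorted partners at the transition state at B3LYP-D3(BJ)/def2-SVP in the gas phase. As for the frontier orbitals, the gap from the HOMO of partner B to the LUMO of partner A at B3LYP-D3(BJ)/def2-SVP, 7.4 eV, is larger than the gap from the HOMO of partner A to the LUMO of partner B at B3LYP-D3(BJ)/def2-SVP, 4.9 eV.

The geometry of the saddle point is the next question. This structure has a single imaginary frequency of 596i cm-1. Of the stretching of the four forming and breaking bonds in the imaginary mode, H5-C2 makes up 53%, and of the stretching of the four forming and breaking bonds in the imaginary mode, H8-O1 makes up 21%. The optimised structure places the oxygen side of the moving proton at an H8-O1 distance of 1.43 Å at the transition state. The forecast of 1.40 Å for H8-O1 is 0.03 Å shorter than the calculated value and counts as a hit. On the nitrogen side the path runs from an H8-N8 distance of 1.03 Å at the reactant end of the path to an H8-N8 distance of 1.12 Å at the transition state. The forecast of 1.18 Å for H8-N8 is 0.06 Å longer than the calculated value and counts as a hit. At boron the corresponding pair is a B5-H5 distance of 1.23 Å at the reactant end of the path and a B5-H5 distance of 1.36 Å at the transition state. At carbon the structure shows an H5-C2 distance of 1.41 Å.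

For the bonds themselves, the charges are IAO charges and the bond orders are of Wiberg's kind, in the IAO basis, at B3LYP-D3(BJ)/def2-SVP. The bond order of H5-C2 at the transition state, 0.39, is larger than that of H8-O1, 0.24, and the bond order of H8-N8 at the transition state, 0.65, is larger than that of B5-H5, 0.52. The two heavy-atom bonds of the reacting core stand with C2-O1 with a bond order of 1.39 at the transition state and B5-N8 with a bond order of 0.89. On the proton's route, H8-O1 has covered 26% of the way to its product bond order, and H8-N8 has covered 25% of the way to its product bond order. On the hydride's route, H5-C2 has covered 42% of the way to its product bond order, and B5-H5 has covered 46% of the way to its product bond order. Over the whole core, the four forming and breaking bonds have made 35% of their change in bond order on average. The blind forecast that the transition state would be central does not hold: the saddle point is early.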